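`CC(=O)[N-:1]/[N+:4](C)=[N:3]/C.C[C:6]#[C:5]C`

How far along its path does the saddle point of this step lie, and does that go with the other steps of its class?

Let us begin with the ring of atoms in which the bonds change: at the saddle point five reacting atoms form it, N1, N4 and N3 from one molecule and C5 and C6 from the other, and the reaction as drawn is `CC(=O)[N-:1]/[N+:4](C)=[N:3]/C.C[C:6]#[C:5]C>>CC(=O)[N:1]1[N:4](C)[N:3](C)[C:6](C)=[C:5]1C`. The step drawn here, read from left to right, is a 1,3-dipolar cycloaddition of an azimine to an alkyne.

Take the two molecules on the left one at a time. The azimine `C/[N:3]=[N+:4](\C)[N-:1]C(C)=O` is a chain of three nitrogen atoms, with N1 at one end, N4 in the middle and N3 at the other end. N1 carries a formal negative charge and N4 a formal positive one. A double bond joins N4 and N3, and a single bond joins N4 and N1. Each of the three nitrogen atoms bears one group: N1 an acetyl group, N4 a methyl group and N3 a methyl group. The acetyl group places a carbonyl carbon directly next to N1.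

The alkyne `C[C:6]#[C:5]C` has its triple bond between C5 and C6, and each of these two carbons bears a methyl group. As drawn, the two ends of the alkyne look alike, and the labels tell them apart: C5 goes to N1 and C6 goes to N3. None of the five reacting atoms bears a hydrogen atom.

Now read across the arrow. Two new bonds form: N3-C6 closes at one end of the nitrogen chain and N1-C5 at the other. The two alkyne carbons now link the ends of the chain, so a ring closes in the product `CC(=O)[N:1]1[C:5](C)=[C:6](C)[N:3](C)[N:4]1C`. N3-N4 drops to a single bond. C6-C5 is a triple bond on the left and a double bond on the right. N4-N1 is drawn as a single bond on both sides of the arrow. The formal charges on N1 and N4 are gone in the product, which is drawn neutral at every atom. Every group stays on its atom: the acetyl group on N1, and methyl groups on N4, N3, C6 and C5, so each atom of the product ring bears one group.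

Energies are electronic, at B3LYP-D3(BJ)/def2-SVP in the gas phase, counted from the complex of the two partners; how far a bond has come means the share made of its change in Wiberg bond order between the path's two ends. 15.7 kcal/mol up to the saddle point, -50.3 kcal/mol from end to end of the path. The saddle point in numbers: N3-C6 2.17 Å (bond order 0.32) and N1-C5 2.21 Å (bond order 0.28). The 158 steps of its class, computed alike, have a median of 30% for how far the two forming bonds have come at the saddle point, and eight of ten lie between 28% and 32%; here it is 29% on the mean: this step lies at the lower edge of that span. These steps split at their median reaction energy, -51.5 kcal/mol: the more downhill half has its saddle points at a median of 29%, the other half at 30%: in this class the two halves do not part clearly; this step is of the less downhill half. Three classes computed alike, in the order of their median reaction energies, each with that median and with the median of how far the bonds have come at its saddle points: this step's class, 158 steps: -51.5 kcal/mol, 30%; a 1,3-dipolar cycloaddition of a sulfine (a thiocarbonyl oxide) to an alkene, 299 steps: -30.6 kcal/mol, 37%; a [2+2] cycloreversion of a cyclobutanone to a ketene and an alkene, 32 steps: +22.7 kcal/mol, 52%. At the more reliable ωB97M-V/def2-TZVP the median reaction energy for the 1,3-dipolar cycloaddition of a sulfine to an alkene would be about -27 kcal/mol in place of -30.6 kcal/mol.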